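`C[C:9]1(C)[CH:3]=[CH:1][C:8](c2ccncc2)=[CH:5][S:2]1`

Start with S2-C9 and the bonds around it, S2-C5, C9-C3, C3-C1, C1-C8 and C8-C5: which of them are made and which broken in `C[C:9]1(C)[CH:3]=[CH:1][C:8](c2ccncc2)=[CH:5][S:2]1>>C[C:9](C)=[CH:3]/[CH:1]=[C:8](/c1ccncc1)[CH:5]=[S:2]`? The step drawn here, read from left to right, is a six-electron ring opening of a 2H-thiopyran, in which the bond from sulfur to the saturated ring carbon breaks, to an open-chain thiocarbonyl compound with a cis middle double bond. What is the reactant, then? You have a six-membered ring of S2, C5, C8, C1, C3 and C9, with sulfur as its one ring atom that is not carbon. C9 is the saturated carbon: it is bonded to S2 and C3 and carries two methyl groups. The ring has two double bonds, C3-C1 and C8-C5. C3, C1 and C5 each carry one hydrogen, and C8 carries a pyridine ring, attached through the carbon opposite that ring's nitrogen. S2 has its two ring neighbours and no charge. What is new in the product? S2-C9 breaks and the ring is open, with no new bond between atoms that were apart. S2-C5 rises to a double bond, leaving sulfur terminal on C5. C9-C3 rises to a double bond, and C9 is now an alkene end bearing its two methyl groups. C1-C8 rises to a double bond, the cis middle one, while C3-C1 and C8-C5 each drop to a single bond. The two barriers told here count from the reactant at its lowest located minimum; in this class one molecule passes through the saddle point; all at B3LYP-D3(BJ)/def2-SVP, geometries and harmonic frequencies too, as an ideal gas at 298.15 K and 1 atm. From electronic to Gibbs free energy a barrier adds three changes: zero-point energy, thermal enthalpy, and entropy times minus the temperature. This step's correction, -1.7 kcal/mol, is the barrier in free energy, 22.0 kcal/mol, less the electronic barrier, 23.7 kcal/mol. A lone molecule gives up neither its translation nor much of its rotation on the way up, so the entropy term stays small: -0.3 kcal/mol. The class is counted over 290 steps: their median correction is -1.6 kcal/mol, and four in five of them fall between -2.0 kcal/mol and -1.2 kcal/mol; the step told here lies inside that range. The class's lesson for a further step: electronic barrier less 1.6 kcal/mol for the barrier in free energy; a margin of 0.4 kcal/mol covered at least four in five counted steps. Here: 22.1 kcal/mol with the median correction, 22.0 kcal/mol by the calculation: 0.1 kcal/mol apart, inside the margin. B3LYP-D3(BJ)/def2-SVP puts this step's electronic barrier too low: on the same geometries ωB97M-V/def2-TZVP gives 31.8 kcal/mol.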